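In `C[C:9](C)=[CH:8]c1ccccc1F`, the alkene carbon C9 carries two methyl groups, while its partner C8 carries one hydrogen and an aryl ring with a fluorine ortho to the point of attachment. The other molecule, `[CH:7]#[N+:4][S-:3]`, is a chain of three heavy atoms. C7 carries one hydrogen and a triple bond to N4, N4 carries a formal positive charge, and S3 at the other end carries a formal negative charge. Each molecule thus offers two ends, and two ends can meet two ends in two ways.

On one path C7-C8 and S3-C9 form, which puts C9 and its two methyl groups on sulfur: this is the methyl-bearing carbon at sulfur path, `[CH:7]#[N+:4][S-:3].C[C:9](C)=[CH:8]c1ccccc1F>>C[C:9]1(C)[S:3][N:4]=[CH:7][C@H:8]1c1ccccc1F`. On the other path C7-C9 and S3-C8 form, which puts that same carbon on C7: this is the methyl-bearing carbon at carbon path, `[CH:7]#[N+:4][S-:3].C[C:9](C)=[CH:8]c1ccccc1F>>C[C:9]1(C)[CH:7]=[N:4][S:3][C@@H:8]1c1ccccc1F`. On both paths C7-N4 drops to a double bond and C8-C9 drops to a single bond. Either product is a five-membered ring holding sulfur, nitrogen and three carbons. The two rings differ in what stands next to sulfur: the carbon with two methyl groups in `CC1(C)SN=C[C@H]1c1ccccc1F`, the carbon with the aryl ring in `CC1(C)C=NS[C@@H]1c1ccccc1F`.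

The forecaster reasoned that the filled orbital of the alkene would have its larger coefficient on C9. The forecaster reasoned that the empty orbital of the other partner would be weighted toward C7, and that orbitals alone would therefore point to a C7-C9 bond. The forecaster argued that the two methyl groups would pull the other way and more strongly, pressing on a short bond forming at C9. Sulfur should form a long bond and should tolerate a doubly substituted partner. The slimmer C7 should then reach C8, where only a flat aryl ring would need room. The forecaster judged that developing positive charge would sit best on C9 and that the softer sulfur would suit that carbon. The forecaster expected that the path forming S3-C9 and C7-C8 would have the lower barrier by a clear margin.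

What follows is electronic energy at ωB97M-V/def2-TZVP on geometries from B3LYP-D3(BJ)/def2-SVP in the gas phase wherever nothing else is named, with each barrier counted from the separated molecules. The blind forecast that the methyl-bearing carbon at sulfur path would have the lower barrier holds: the barrier in electronic energy above the separated molecules at ωB97M-V/def2-TZVP//B3LYP-D3(BJ)/def2-SVP in the gas phase on the methyl-bearing carbon at sulfur path, 9.9 kcal/mol, is lower than that on the methyl-bearing carbon at carbon path, 12.0 kcal/mol. On the size of the separation, the blind forecast of 2.5 kcal/mol for the gap by which the methyl-bearing carbon at sulfur path would lie below the other, both barriers taken in electronic energy above the separated molecules at ωB97M-V/def2-TZVP//B3LYP-D3(BJ)/def2-SVP in the gas phase, came out 0.4 kcal/mol too large, which counts as a hit.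

What remains is to look at the two saddle points, one path at a time. At each of them two distances matter, the one from C7 to its alkene carbon and the one from S3 to its alkene carbon. By bond order is meant the Wiberg bond order in the IAO basis, at B3LYP-D3(BJ)/def2-SVP. The optimised structure has lengths of 2.20 Å for C7-C8 and 2.87 Å for S3-C9 at the transition state of the methyl-bearing carbon at sulfur path. On average the two forming bonds stand at 26% of their change in bond order, and the structure comes with a synchronicity of 0.87 at the transition state of the methyl-bearing carbon at sulfur path. Turning to the other path, the computed saddle point has lengths of 2.19 Å for C7-C9 and 2.96 Å for S3-C8 at the transition state of the methyl-bearing carbon at carbon path. On average the two forming bonds stand at 25% of their change in bond order, and this structure comes with a synchronicity of 0.81 at the transition state of the methyl-bearing carbon at carbon path.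

With both saddle points described, the comparison of the paths can be stated on its own. The methyl-bearing carbon at sulfur path is favoured over the methyl-bearing carbon at carbon path, of the paths computed, and the barrier in electronic energy above the separated molecules at ωB97M-V/def2-TZVP//B3LYP-D3(BJ)/def2-SVP in the gas phase of the methyl-bearing carbon at carbon path lies 2.1 kcal/mol above that of the methyl-bearing carbon at sulfur path.

What separates the two saddle points? Two quantities can be set side by side, the progress of the forming bonds and the synchronicity. For progress, the mean share of their change in bond order that the two forming bonds have made at the transition state of the methyl-bearing carbon at sulfur path, 26%, and that at the transition state of the methyl-bearing carbon at carbon path, 25%, are about the same. For synchronicity, the synchronicity at the transition state of the methyl-bearing carbon at carbon path, 0.81, is smaller than that at the transition state of the methyl-bearing carbon at sulfur path, 0.87. As for position along the path, the transition state is early in both paths. On the product side, the two five-membered rings can be compared through their reaction energies: the reaction energy in electronic energy between the separate, relaxed molecules of the two sides at ωB97M-V/def2-TZVP//B3LYP-D3(BJ)/def2-SVP in the gas phase on the methyl-bearing carbon at sulfur path, -52.3 kcal/mol, and that on the methyl-bearing carbon at carbon path, -51.8 kcal/mol, are about the same. A last pair of barriers completes the comparison: the barrier in electronic energy above the separated molecules at B3LYP-D3(BJ)/def2-SVP in the gas phase on the methyl-bearing carbon at sulfur path, 5.0 kcal/mol, is lower than that on the methyl-bearing carbon at carbon path, 6.1 kcal/mol.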